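Let us begin with what the forecaster had in front of it: the structures, the bonds that change, the level and the medium, and no number from the calculation at all. We draw the same picture on the board. Partner A is `C#C[C:9](N)([OH:7])[OH:8]`, which bears H8, O7, O8 and C9, and partner B is `[CH2:2]=[C:6]=O`, which bears C2 and C6. C2-H8 and C6-O7 form, H8-O8 and O7-C9 break, C9-O8 rises to a double bond, and C2-C6 drops to a single bond. The atoms C2, C6, O7, C9, O8 and H8 make up a ring of six atoms at the transition state.

What can we reason out from that drawing alone? The forecaster reasoned that O7 should attack C6 while H8 would be delivered to C2. The forecaster argued that the barrier should come from two demands, a proton going to carbon and six atoms drawn into a ring. The forecaster expected the new bond from O7 to C6 to be further on than the one from H8 to C2. The forecaster concluded that the transition state would resemble neither end of the path and would be central.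

Now we open the calculation and walk through the saddle point one bond at a time. We start with the character of the point itself: the optimised structure has a single imaginary frequency of 486i cm-1, and along the path the bonds change in one stage.

Take the hydrogen on its way to carbon. We find a C2-H8 distance of 1.78 Å at the transition state, with a C2-H8 distance of 1.10 Å at the product end of the path as the destination. The blind forecast of 1.50 Å for C2-H8 at the transition state was 0.28 Å too short.

Next comes the new bond between the carbonyl carbon of the acid and its hydroxyl oxygen. Here the structure has a C6-O7 distance of 1.76 Å, with a C6-O7 distance of 1.34 Å at the product end of the path as the destination. The blind forecast of 1.90 Å for C6-O7 at the transition state was 0.14 Å too long, which counts as a hit.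

Let us turn to the two bonds that must break, both of them on partner A. That partner begins with an H8-O8 distance of 0.98 Å at the reactant end of the path and an O7-C9 distance of 1.43 Å. Beside them we write an H8-O8 distance of 1.04 Å at the transition state and an O7-C9 distance of 1.83 Å.

Lengths alone make a poor yardstick across different kinds of bond, so we need a second one on the board. By bond order is meant the Wiberg bond order in the IAO basis, by charge the IAO charge, at B3LYP-D3(BJ)/def2-SVP. The two new bonds carry a bond order of 0.18 for C2-H8 at the transition state and a bond order of 0.49 for C6-O7. The two bonds being given up carry a bond order of 0.65 for H8-O8 and a bond order of 0.45 for O7-C9. The pair that changes order stands at a bond order of 1.17 for C9-O8 and a bond order of 1.45 for C2-C6.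

Let us put these on a common scale, taking the new bonds first: C2-H8 stands at 15% of its change in bond order, and C6-O7 stands at 44% of its change in bond order. For the old bonds, H8-O8 stands at 19% of its change in bond order, and O7-C9 stands at 50% of its change in bond order. The hydrogen deserves its own line on the board: along the path H8-O8 and C2-H8 change together, and H8-O8 and C2-H8 are about equally far along at the transition state. On average the four forming and breaking bonds stand at 32% of their change in bond order at the transition state. The blind forecast that the transition state would be central does not hold: the saddle point is early.

How does the charge stand between the two molecules at this point? We write it down for each of them: partner A has given up 0.23 e of charge at the transition state, and partner B has taken up 0.23 e of charge at the transition state.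

That leaves the energy, and we fix the convention before any figure goes up. Unless something else is named, an energy here is an electronic energy at ωB97M-V/def2-TZVP on geometries from B3LYP-D3(BJ)/def2-SVP in the gas phase, and a barrier is counted from the complex of the two partners. Across the step as a whole, the calculation arrives at a reaction energy in electronic energy between the minima at the two ends of the path at ωB97M-V/def2-TZVP//B3LYP-D3(BJ)/def2-SVP in the gas phase that comes to -45.3 kcal/mol.

What does it cost to bend the two molecules into their saddle-point shapes? The electronic distortion energy of partner B at B3LYP-D3(BJ)/def2-SVP in the gas phase, 21.3 kcal/mol, is smaller than that of partner A, 29.0 kcal/mol. We set the attraction between the bent partners against those two costs: the 29.0 kcal/mol of electronic energy to distort partner A, the 21.3 kcal/mol of electronic energy to distort partner B and the electronic interaction energy of -34.9 kcal/mol between them add up to the barrier of 15.4 kcal/mol in electronic energy above the separated molecules at B3LYP-D3(BJ)/def2-SVP in the gas phase.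

Now we go back to counting from the complex, on the same structures. One column on the board reads a barrier in electronic energy above the complex of the two partners at M06-2X/def2-TZVP//B3LYP-D3(BJ)/def2-SVP in the gas phase that comes to 29.5 kcal/mol. The column we carry forward holds a barrier in electronic energy above the complex of the two partners at ωB97M-V/def2-TZVP//B3LYP-D3(BJ)/def2-SVP in the gas phase that comes to 27.5 kcal/mol. The blind forecast of 23.0 kcal/mol for the barrier in electronic energy above the complex of the two partners at ωB97M-V/def2-TZVP//B3LYP-D3(BJ)/def2-SVP in the gas phase was 4.5 kcal/mol too low.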